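The bonds you have to make and break carry their atom labels in this reaction: `O[C:6](O)=[O:3].[H]/N=[CH:2]\[CH:5]=N/[H]>>[H]/N=[CH:2]\[O:3][C:6](O)(O)/[CH:5]=N\[H]`. In this step, as in every member of its class, a carbon-carbon bond forms, a carbon-oxygen bond forms, a carbon-carbon bond breaks and a carbon-oxygen double bond becomes a single bond; the members are steps that start from two molecules, all from a public data set and recomputed here. The class takes in which changing bonds share an atom and leaves out all else in a structure; in size the members go up to 10 non-hydrogen atoms. Now take the labels one by one: C6-C5 forms, O3-C2 forms, C5-C2 breaks, and C6-O3 drops to a single bond. What are the two molecules? The first is carbonic acid: its central carbon, C6, is double-bonded to O3 and carries two hydroxyl groups. The second is a chain of two carbons, C2 and C5, bonded to each other. Each of these carbons carries one hydrogen and a doubly bonded nitrogen, and each nitrogen bears a hydrogen of its own, giving you an imine group at either end. Which atoms are involved at the saddle point? C6, O3, C2 and C5 form a ring of four atoms there. And what do you get at the end? The product is an open chain in which O3 is an oxygen bridge between C2 and C6. C6 now bears O3, C5 and its two hydroxyl groups on four single bonds, C2 bears O3 where it had C5, and C5 bears C6 where it had C2. On geometries from B3LYP-D3(BJ)/def2-SVP throughout: electronic energies in the gas phase, with barriers from the separated molecules. This step's barrier reads 89.0 kcal/mol at B3LYP/def2-SVP and 84.0 kcal/mol at B3LYP-D3(BJ)/def2-SVP, a move by -5.0 kcal/mol. The 73 steps of its class computed alike show -5.4 kcal/mol in the median for that change, eight of ten between -7.3 kcal/mol and -4.3 kcal/mol: this step lies inside that span. For a next step of this class computed alike, add the class's median to its barrier at B3LYP/def2-SVP and allow 1.9 kcal/mol either way for the barrier at B3LYP-D3(BJ)/def2-SVP: of the steps counted, eight of ten or more bear that out. Two distances for this step: 5.0 kcal/mol between its barriers at B3LYP/def2-SVP and at B3LYP-D3(BJ)/def2-SVP as they stand, 0.4 kcal/mol once the median is added (83.6 kcal/mol): the latter is within the allowance. This step is one of the 73 steps counted.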